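`COc1cccc([C:1]2=[CH:3][CH2:8][S:5][CH:9]=[CH:6]2)c1>>COc1cccc(/[C:1]([CH:3]=[CH2:8])=[CH:6]/[CH:9]=[S:5])c1`

`[CH:1]1=[CH:3][CH2:8][S:5][CH:9]=[CH:6]1>>[CH:1](/[CH:3]=[CH2:8])=[CH:6]/[CH:9]=[S:5]`

Read from left to right, both reactions drawn here are of one class: each is a six-electron ring opening of a 2H-thiopyran, in which the bond from sulfur to the saturated ring carbon breaks, to an open-chain thiocarbonyl compound with a cis middle double bond.

Both reactions start from the same six-membered ring of five carbons and one sulfur. S5 is bonded to the saturated methylene carbon C8 and to C9, C8 is bonded to C3, and C1 and C6 complete the ring. The drawn ring double bonds are C3-C1 and C6-C9. In both reactions S5-C8 breaks, and no bond forms between atoms that were previously unbonded. The electrons of the ring rearrange along the chain: C3-C8 rises to a double bond. C1-C6 rises to a double bond. S5-C9 rises to a double bond. C3-C1 drops to a single bond. C6-C9 drops to a single bond. The two members differ in one group, the one on C1. In the 3-methoxyphenyl member C1 bears a benzene ring with a methoxy group meta to the point of attachment; in the hydrogen member C1 bears a hydrogen atom. C1 is neither end of the breaking bond: C3 stands between C1 and C8, while C6 and C9 stand between C1 and S5. Each product is an open chain with a methylene end at C8 and a thiocarbonyl end at C9 and S5, and the group stays on C1.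

Both kinds of energy rest on the geometries computed at B3LYP-D3(BJ)/def2-SVP, and the harmonic frequencies are computed there too; every barrier below is computed at B3LYP-D3(BJ)/def2-SVP in the gas phase; for either member a barrier is the height above the reactant at its lowest located minimum; a gap is called only where it is larger than 1.0 kcal/mol; to get the zero-point-corrected energy, the harmonic vibrations' zero-point energy is added to the electronic energy. In electronic energy the calculation gives 22.5 kcal/mol for the 3-methoxyphenyl member and 24.1 kcal/mol for the hydrogen member: the 3-methoxyphenyl member has the lower one, by 1.6 kcal/mol. In the zero-point-corrected energy the barrier is 21.2 kcal/mol for the 3-methoxyphenyl member and 22.8 kcal/mol for the hydrogen member: the 3-methoxyphenyl member has the lower one, by 1.6 kcal/mol. From electronic energy to the zero-point-corrected energy the 3-methoxyphenyl member's barrier moves by -1.3 kcal/mol and the hydrogen member's by -1.3 kcal/mol: taken as the hydrogen member's barrier less the 3-methoxyphenyl member's, the gap is +1.6 kcal/mol before the change and after, no move to the tenth. Taking the counted pairs of the class together, 263 pairs of 242 reactions, the sizes of the moves have these medians: 1.3 kcal/mol for a barrier, 0.1 kcal/mol for a gap; for eight of ten gaps the move is 0.2 kcal/mol or less; 160 of the pairs have a gap that is called in electronic energy: in the zero-point-corrected energy the order is kept in 158 of these, turned round in none and too close to call in 2; this pair is one of those counted. If a further pair of this class is in question, carry the gap over from electronic energy to the zero-point-corrected energy unchanged and allow 0.2 kcal/mol, which covers eight cases of ten; a single barrier is another matter: its median move, 1.3 kcal/mol, is at least twice the gap's, 0.1 kcal/mol; these numbers leave aside how near the harmonic treatment comes to the truth. With 0.0 kcal/mol, the move of this pair's gap lies within the 0.2 kcal/mol that eight of ten keep; the order of the two holds, with the 3-methoxyphenyl member the lower in electronic energy as in the zero-point-corrected energy.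

How often such an estimate holds was counted on some computed cases of the class; for further cases it may hold less often.

Outside that comparison, on the same geometries, the more reliable ωB97M-V/def2-TZVP gives electronic barriers of 30.7 kcal/mol for the 3-methoxyphenyl member and 31.9 kcal/mol for the hydrogen member.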